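`C[Si](C)(C)C[n:5]1[n:9][c:6](C)[o:7][c:8]1=O>>C[Si](C)(C)C[N-:5][N+:9]#[C:6]C.O=[C:8]=[O:7]`

`C[c:6]1[n:9][n:5](C(F)(F)F)[c:8](=O)[o:7]1>>C[C:6]#[N+:9][N-:5]C(F)(F)F.O=[C:8]=[O:7]`

The two reactions drawn here belong to one class: read from left to right, each is a loss of carbon dioxide from a 1,3,4-oxadiazol-2(3H)-one to a nitrile imine.

One group on one atom separates the two structures: N5 bears a (trimethylsilyl)methyl group in the (trimethylsilyl)methyl member and a trifluoromethyl group in the trifluoromethyl member. Everything else is drawn alike. Each reactant is a five-membered ring made of N5, N9, C6, O7 and C8. N5 is bonded to N9 and to C8. C8 carries a carbonyl oxygen outside the ring and is joined to the ring oxygen O7. O7 is bonded to C6, which carries a methyl group and is linked to N9. In both reactions two ring bonds break, C6-O7 and N5-C8, and no new bond forms between atoms that were apart. The ring opens into two molecules. C8 departs with its carbonyl oxygen and with O7, and C8-O7 rises to a double bond, giving carbon dioxide. The other product is the nitrile imine, an open chain of C6, N9 and N5, with the methyl group on C6, a triple bond drawn between C6 and N9, a formal positive charge on N9 and a formal negative charge on N5. The changed group sits directly on N5, an atom that loses a bond, and it stays there in the product.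

A gap is called only where it is larger than 1.0 kcal/mol; either member's barrier starts from the reactant at its lowest located minimum; the kind of energy and the medium stay the same throughout: electronic energy, in the gas phase; each structure is the one optimised at B3LYP-D3(BJ)/def2-SVP, whatever the level of its energy. At B3LYP-D3(BJ)/def2-SVP the calculation gives 55.0 kcal/mol for the (trimethylsilyl)methyl member and 50.2 kcal/mol for the trifluoromethyl member: the two lie 4.8 kcal/mol apart, and the trifluoromethyl member has the lower barrier. At B3LYP-D3(BJ)/def2-TZVP one finds a barrier of 52.5 kcal/mol for the (trimethylsilyl)methyl member and of 46.4 kcal/mol for the trifluoromethyl member, a gap of 6.1 kcal/mol with the trifluoromethyl member as the lower. Going from B3LYP-D3(BJ)/def2-SVP to B3LYP-D3(BJ)/def2-TZVP, the barrier of the (trimethylsilyl)methyl member moves by -2.5 kcal/mol, that of the trifluoromethyl member by -3.8 kcal/mol; taken as the trifluoromethyl member's barrier less the (trimethylsilyl)methyl member's, the gap is -4.8 kcal/mol at B3LYP-D3(BJ)/def2-SVP and -6.1 kcal/mol at B3LYP-D3(BJ)/def2-TZVP, a move of 1.3 kcal/mol. Across 86 counted pairs of 41 reactions in this class, the same change of level moves a barrier by 2.5 kcal/mol in the median and a pair's gap by 0.1 kcal/mol, sizes without sign; eight of ten gaps move by 0.4 kcal/mol or less; where the gap is called at B3LYP-D3(BJ)/def2-SVP, in 29 pairs, the order holds at B3LYP-D3(BJ)/def2-TZVP in 26, turns in none and is too close to call in 3; this pair is among those counted. If a further pair of this class is in question, the gap at B3LYP-D3(BJ)/def2-SVP carries over to B3LYP-D3(BJ)/def2-TZVP as it is, within 0.4 kcal/mol in eight cases of ten; a barrier by itself moves by 2.5 kcal/mol in the median, at least twice as far as a gap (0.1 kcal/mol); these numbers leave aside how near either level comes to the truth. For this pair the gap's move is 1.3 kcal/mol: beyond the 0.4 kcal/mol of eight in ten; and the order stands: the lower barrier is the trifluoromethyl member's at B3LYP-D3(BJ)/def2-SVP and at B3LYP-D3(BJ)/def2-TZVP.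

How often such an estimate holds was counted on some computed cases of the class; for further cases it may hold less often.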